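In the step `CC1=C(CN2C[CH:1]C2)CCc2cc(OCc3ccc4ccccc4c3)ccc21.COC(=O)[CH:5]=[CH2:2]>>COC(=O)[CH:5][CH2:2][CH:1]1CN(CC2=C(C)c3ccc(OCc4ccc5ccccc5c4)cc3CC2)C1`, which bond forms, how long is it at the transition state, and how high does the barrier lie?

The substrate holds a four-membered ring with one nitrogen. C1 sits in that ring, bonded to two methylene carbons, and bears the unpaired electron. C2 is the methylene end of the alkene in the methyl acrylate, and C5, the other alkene carbon, carries the ester group. One bond forms, C1-C2, and C2-C5 turns into a single bond, which leaves the unpaired electron on C5 beside the ester group.

The drawing shows an addition of a carbon radical to an alkene that carries an acceptor group.

The forecaster reasoned that a new sigma bond in place of a pi bond should make the step clearly exothermic. The forecaster expected charge transfer from the electron-rich radical at C1 into the electron-poor acrylate to lower the barrier. It judged the radical in the four-membered ring to be somewhat more reactive than an open secondary radical. It reasoned that partial loss of the weak contacts between the partners should add to a small intrinsic barrier. The forecaster pictured an early transition state with the forming C1-C2 bond long.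

The computed saddle point shows C1-C2 of length 2.31 Å at the transition state. The guess of 2.30 Å for C1-C2 proved 0.01 Å too short. The alkene bond has a C2-C5 length of 1.32 Å at the path's start, C2-C5 at 1.35 Å in the transition state and C2-C5 at 1.48 Å in the path's last minimum.

The height of the step comes next. The neural network potential OrbMol v2 yielded geometries and energies. Numbers mean gas-phase electronic energy, measured from the complex of the two partners. For this addition the calculation shows a barrier that comes to 3.3 kcal/mol. On that height, the blind guess of 6.0 kcal/mol for the barrier lay 2.7 kcal/mol too high. The step ends with a -31.9 kcal/mol reaction energy from start to end of the path. Only one starting conformer and arrangement of the partners was followed. The potential approximates ωB97M-V with def2-TZVPD.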